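What barrier and what transition state does the step `N[C:4](=O)[OH:6].C/[N:7]=[CH:3]\C>>C[N:7]([OH:6])[CH:3](C)[C:4](N)=O` have? The forecaster judged at first sight that nothing in this step would be easy. Partner A is `N[C:4](=O)[OH:6]`, which bears C4 and O6, and partner B is `C/[CH:3]=[N:7]\C`, which bears C3 and N7. In partner A, C4 carries an amino group, a carbonyl oxygen and the hydroxyl oxygen O6. In partner B, C3 carries a methyl group and is double-bonded to N7, which carries a second methyl group. To reach the product, C3-C4 and N7-O6 form, C4-O6 breaks and C3-N7 drops to a single bond. The reacting atoms C3, C4, O6 and N7 make a ring of four atoms at the transition state.

It reasoned that the carboxyl carbon would be a poor electrophile toward a neutral imine carbon because the amino group should donate into the carbonyl. The forecaster thought that the imine carbon would not be nucleophilic in the usual sense. A hydroxyl group was thought to be a poor leaving group from carbon, and it would have to leave toward a nitrogen that carries no proton. The forecaster expected the ring of four reacting atoms to give poor orbital overlap. The forecaster inferred its barrier from these obstacles. It reasoned that both new bonds should be incompletely formed. The forecaster argued that the carbon-carbon bond should stay long because two rather unreactive partners would be forming it. It assumed that the nitrogen-oxygen bond would be the shorter one when complete. The forecaster judged that bond making and bond breaking should be roughly balanced, and it concluded that the transition state would be central.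

The saddle point in the calculation has a single imaginary frequency of 723i cm-1. Between the two carbons, the optimised structure has a C3-C4 distance of 1.73 Å at the transition state, and the same bond ends at a C3-C4 distance of 1.54 Å at the product end of the path. The blind forecast of 2.10 Å for C3-C4 at the transition state came out 0.37 Å too long. The second new bond stands at an N7-O6 distance of 1.93 Å, against an N7-O6 distance of 1.41 Å at the product end of the path. The blind forecast of 1.95 Å for N7-O6 at the transition state came out 0.02 Å too long, which counts as a hit. The bond being broken shows a C4-O6 distance of 1.68 Å, against a C4-O6 distance of 1.33 Å at the reactant end of the path.

For the electronic description, the charges are IAO charges and the bond orders are of Wiberg's kind, in the IAO basis, at B3LYP-D3(BJ)/def2-SVP. The saddle point carries C3-C4 with a bond order of 0.65 at the transition state, N7-O6 with a bond order of 0.46 and C4-O6 with a bond order of 0.55. The imine link stands as C3-N7 with a bond order of 1.19. Measured against the two ends of the path, C3-C4 has made 70% of its change in bond order, and N7-O6 has made 43% of its change in bond order. On the bond being broken, C4-O6 has made 50% of its change in bond order. Over all three, the three forming and breaking bonds have made 54% of their change in bond order on average. The blind forecast that the transition state would be central holds: the transition state is central. As for the course of the step, along the path the bonds change in one stage, and along the path N7-O6 lags behind C3-C4. The same structure has a synchronicity of 0.86 at the transition state. Charge passes between the molecules: partner B has given up 0.18 e of charge at the transition state, and partner A has taken up 0.18 e of charge at the transition state.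

What remains is the cost of reaching this structure. The level is M06-2X/def2-TZVP//B3LYP-D3(BJ)/def2-SVP in the gas phase and the energies are given in electronic energy, unless something else is named; a barrier is counted from the separated molecules. Splitting the cost between the molecules, the electronic distortion energy of partner B at B3LYP-D3(BJ)/def2-SVP in the gas phase, 23.3 kcal/mol, is smaller than that of partner A, 58.6 kcal/mol. The 58.6 kcal/mol of electronic energy to distort partner A, the 23.3 kcal/mol of electronic energy to distort partner B and the electronic interaction energy of 4.0 kcal/mol between them add up to the barrier of 85.9 kcal/mol in electronic energy above the separated molecules at B3LYP-D3(BJ)/def2-SVP in the gas phase. The barrier in electronic energy above the separated molecules in the gas phase, always with the saddle point and the minima on both sides as optimised at B3LYP-D3(BJ)/def2-SVP, comes to 85.9 kcal/mol at B3LYP-D3(BJ)/def2-SVP, 91.7 kcal/mol at ωB97M-V/def2-TZVP and 96.1 kcal/mol at M06-2X/def2-TZVP. The blind forecast of 60.0 kcal/mol for the barrier in electronic energy above the separated molecules at M06-2X/def2-TZVP//B3LYP-D3(BJ)/def2-SVP in the gas phase came out 36.1 kcal/mol too low.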